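`CC[N-:3]/[N+:2](C)=[N:4]/C.CS[C:5]#[CH:7]>>CC[N:3]1[N:2](C)[N:4](C)[C:5](SC)=[CH:7]1`

`C/[N:4]=[N+:2](\C)[N-:3]C(=O)C(F)(F)F.CS[C:5]#[CH:7]>>CS[C:5]1=[CH:7][N:3](C(=O)C(F)(F)F)[N:2](C)[N:4]1C`

The two reactions drawn here belong to one class: read from left to right, each is a 1,3-dipolar cycloaddition of an azimine to an alkyne.

Both reactions use the same terminal alkyne: C7 carries a hydrogen, and C5 carries a methylthio group through sulfur. The azimine in both is a chain of three nitrogens, N3, N2 and N4. The central N2 carries a methyl group and the formal positive charge, N4 carries a methyl group and is joined to N2 by a double bond, and N3 carries the formal negative charge. In both reactions the ends of that chain add across the alkyne, and the new bonds are N4-C5 and N3-C7. Two bonds form and no bond breaks. N4-N2 drops to a single bond, and the triple bond C5-C7 becomes a double bond. Each product is a neutral five-membered ring of N3, N2, N4, C5 and C7, with the formal charges gone. The methyl groups stay on N2 and N4, and the methylthio group stays on C5.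

The one change is the group on N3. In the ethyl member, N3 carries an ethyl group, attached through its methylene carbon. In the trifluoroacetyl member, N3 carries a trifluoroacetyl group, attached through its carbonyl carbon, with the three fluorines on the carbon beyond it. In each member the group sits directly on a reacting atom: N3 is the atom that takes on the new bond to C7, and the group stays on N3 in the product.

The barriers are told at B3LYP-D3(BJ)/def2-SVP, in the gas phase, all of them; both kinds of energy are asked on one set of geometries, optimised at B3LYP-D3(BJ)/def2-SVP, with the harmonic frequencies from there; either member's barrier starts from the separated molecules; gaps of 1.0 kcal/mol or less are left uncalled; zero-point-corrected means that the zero-point energy of the harmonic vibrations is added to the electronic energy.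

The barriers in electronic energy are 18.2 kcal/mol for the ethyl member and 6.2 kcal/mol for the trifluoroacetyl member; the trifluoroacetyl member's is the lower by 12.0 kcal/mol.

The ethyl member comes to a barrier of 19.1 kcal/mol in the zero-point-corrected energy, the trifluoroacetyl member to one of 7.0 kcal/mol; between the two lies a gap of 12.1 kcal/mol, the trifluoroacetyl member being the lower.

The barriers move by +0.9 kcal/mol for the ethyl member and by +0.8 kcal/mol for the trifluoroacetyl member between electronic energy and the zero-point-corrected energy: the gap (the trifluoroacetyl member's barrier less the ethyl member's) goes from -12.0 kcal/mol to -12.1 kcal/mol and so moves by 0.1 kcal/mol.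

For the 532 pairs counted in this class, which 359 reactions make up, the same change of the kind of energy moves a barrier by 0.9 kcal/mol in the median and a pair's gap by 0.2 kcal/mol, sizes without sign; eight of ten gaps move by 0.3 kcal/mol or less; of the 355 pairs whose gap is called in electronic energy, the order is kept in the zero-point-corrected energy by 342, turned round by none and too close to call for 13; this pair is one of those counted.

As for a further pair of this class, take the gap in electronic energy as the estimate of the gap in the zero-point-corrected energy, usually to within 0.3 kcal/mol; the barriers themselves move at least twice as far: 0.9 kcal/mol in the median against 0.2 kcal/mol; these numbers leave aside how near the harmonic treatment comes to the truth.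

Worked on this pair: a move of 0.1 kcal/mol, within the 0.3 kcal/mol that eight of ten keep; and the order stands: the lower barrier is the trifluoroacetyl member's in electronic energy and in the zero-point-corrected energy.

How often such an estimate holds was counted on some computed cases of the class; for further cases it may hold less often.

B3LYP-D3(BJ)/def2-SVP puts the electronic barriers too low: on the same geometries ωB97M-V/def2-TZVP gives 23.2 kcal/mol for the ethyl member and 13.4 kcal/mol for the trifluoroacetyl member.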